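How much does the barrier of the step `COc1cccc(-c2cccc[c:9]2[N+:5]#[C-:3])c1>>COc1cccc(-c2cccc[c:9]2[C:3]#[N:5])c1` differ from level to level of theory on one set of optimised structures?

The bond to be made is C9-C3, and the bond to be broken is C9-N5. C9 is a ring carbon that carries N5 in the reactant, with N5 formally positive and the terminal C3 formally negative. N5 and C3 are joined by a triple bond on both sides of the arrow. What changes is the end of this group attached to C9: N5 on the left, C3 on the right, and neither atom carries a formal charge in the product. The ring with the methoxy group stands on the carbon next to C9, and its bonds stay as drawn. As drawn, from left to right, this step is a rearrangement of an isocyanide to a nitrile.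

The saddle point and the minima on both sides were optimised at B3LYP-D3(BJ)/def2-SVP, and every other level is a single point on those geometries. How high is the barrier at the geometry's own level? What does each other level do to it? And what is the reaction energy at each level?

For the energies, what follows is electronic energy at B3LYP-D3(BJ)/def2-SVP in the gas phase wherever nothing else is named, with each barrier counted from the reactant at its lowest located minimum.

Begin with the shifts, and with the two levels that keep the geometry's functional and change the basis set. For the opening case, in electronic energy in the gas phase, the change from B3LYP-D3(BJ)/def2-SVP to B3LYP-D3(BJ)/6-31G(d)//B3LYP-D3(BJ)/def2-SVP lowers the barrier, counted from the reactant at its lowest located minimum, by 3.2 kcal/mol. For the second case, in electronic energy in the gas phase, the change from B3LYP-D3(BJ)/def2-SVP to B3LYP-D3(BJ)/def2-TZVP//B3LYP-D3(BJ)/def2-SVP lowers the barrier, counted from the reactant at its lowest located minimum, by 2.9 kcal/mol. The two remaining levels change the functional, and one of them changes the basis set as well. Here, in electronic energy in the gas phase, the change from B3LYP-D3(BJ)/def2-SVP to ωB97X-D/def2-SVP//B3LYP-D3(BJ)/def2-SVP moves the barrier, counted from the reactant at its lowest located minimum, by 0.4 kcal/mol, which counts as about the same. The last case completes the series: in electronic energy in the gas phase, the change from B3LYP-D3(BJ)/def2-SVP to ωB97M-V/def2-TZVP//B3LYP-D3(BJ)/def2-SVP lowers the barrier, counted from the reactant at its lowest located minimum, by 5.5 kcal/mol.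

Now the barriers themselves. The saddle point of this step lies at a 43.5 kcal/mol barrier in electronic energy above the reactant at its lowest located minimum at B3LYP-D3(BJ)/def2-SVP in the gas phase. The single points, in the same order, open with a 40.3 kcal/mol barrier in electronic energy above the reactant at its lowest located minimum at B3LYP-D3(BJ)/6-31G(d)//B3LYP-D3(BJ)/def2-SVP in the gas phase. Then comes a 40.6 kcal/mol barrier in electronic energy above the reactant at its lowest located minimum at B3LYP-D3(BJ)/def2-TZVP//B3LYP-D3(BJ)/def2-SVP in the gas phase. Third stands a 43.1 kcal/mol barrier in electronic energy above the reactant at its lowest located minimum at ωB97X-D/def2-SVP//B3LYP-D3(BJ)/def2-SVP in the gas phase. The series closes with a 38.0 kcal/mol barrier in electronic energy above the reactant at its lowest located minimum at ωB97M-V/def2-TZVP//B3LYP-D3(BJ)/def2-SVP in the gas phase.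

What remains is the energy between the two sides of the arrow. The calculation finds a reaction energy in electronic energy between the separate, relaxed molecules of the two sides at B3LYP-D3(BJ)/def2-SVP in the gas phase that comes to -19.7 kcal/mol. The single points again open with a reaction energy in electronic energy between the separate, relaxed molecules of the two sides at B3LYP-D3(BJ)/6-31G(d)//B3LYP-D3(BJ)/def2-SVP in the gas phase that comes to -21.7 kcal/mol. Then comes a reaction energy in electronic energy between the separate, relaxed molecules of the two sides at B3LYP-D3(BJ)/def2-TZVP//B3LYP-D3(BJ)/def2-SVP in the gas phase that comes to -21.3 kcal/mol. Third stands a reaction energy in electronic energy between the separate, relaxed molecules of the two sides at ωB97X-D/def2-SVP//B3LYP-D3(BJ)/def2-SVP in the gas phase that comes to -19.3 kcal/mol. The series closes with a reaction energy in electronic energy between the separate, relaxed molecules of the two sides at ωB97M-V/def2-TZVP//B3LYP-D3(BJ)/def2-SVP in the gas phase that comes to -20.2 kcal/mol.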